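Notes to self on one ylide and two alkenes. The allyl member is drawn as `[CH:9]#[N+:8][CH2-:6].C=CC[CH:1]=[CH2:4]>>C=CC[C@@H:1]1[CH2:6][N:8]=[CH:9][CH2:4]1`, and the cyanomethyl member as `[CH:9]#[N+:8][CH2-:6].N#CC[CH:1]=[CH2:4]>>N#CC[C@@H:1]1[CH2:6][N:8]=[CH:9][CH2:4]1`. In the nitrile ylide `[CH:9]#[N+:8][CH2-:6]`, C6 and C9 both sit on N8. In each alkene, C4 is the bare terminal methylene and C1 is the internal carbon, the one bearing the group that varies. C9-C4 forms and C6-C1 forms. The product `C=CC[C@H:1]1[CH2:4][CH:9]=[N:8][CH2:6]1` has a five-membered ring. So the reacting atoms are the same in both members, and the change does not sit on any of them. C1 carries a methylene carbon in both, and only what lies beyond that carbon differs: a vinyl group in the allyl member, a cyano group in the cyanomethyl member.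

The forecaster reasoned that the methylene spacer would interrupt conjugation in both alkenes. The forecaster argued that the cyano group would pull density from the alkene and help a nucleophilic ylide add. The vinyl group should leave its alkene slightly less receptive. The forecaster thought that the saturated carbon would attenuate the inductive pull. It expected the cyanomethyl member to have the lower barrier, and it guessed a definite gap between the two.

Unless something else is named, barriers are counted from the separated molecules and given in electronic energy, in the gas phase, at ωB97M-V/def2-TZVP//B3LYP-D3(BJ)/def2-SVP. The blind forecast that the cyanomethyl member would have the lower barrier holds: the barrier in electronic energy above the separated molecules at ωB97M-V/def2-TZVP//B3LYP-D3(BJ)/def2-SVP in the gas phase for the cyanomethyl member, 5.9 kcal/mol, is lower than that for the allyl member, 8.1 kcal/mol. On the size of the gap, the blind forecast of 1.5 kcal/mol for the gap by which the cyanomethyl member would lie below the other, both barriers taken in electronic energy above the separated molecules at ωB97M-V/def2-TZVP//B3LYP-D3(BJ)/def2-SVP in the gas phase, came out 0.7 kcal/mol too small, which counts as a hit. Going from one member to the other, the barrier in electronic energy above the separated molecules at ωB97M-V/def2-TZVP//B3LYP-D3(BJ)/def2-SVP in the gas phase of the allyl member lies 2.2 kcal/mol above that of the cyanomethyl member.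

Now the transition states. The bond to look at next is C6-C1, on the carbon that carries the group. C6-C1 at the transition state of the cyanomethyl member, 2.53 Å, is longer than that bond at the transition state of the allyl member, 2.47 Å. At the bare methylene end, C9-C4 at the transition state of the allyl member, 2.41 Å, is longer than that bond at the transition state of the cyanomethyl member, 2.35 Å. Within the cyanomethyl member, C6-C1 at the transition state of the cyanomethyl member, 2.53 Å, is longer than C9-C4, 2.35 Å. Within the allyl member, C6-C1 at the transition state of the allyl member, 2.47 Å, is longer than C9-C4, 2.41 Å.

Distances are one thing, bond orders another. Bond orders are Wiberg bond orders in the IAO basis, at B3LYP-D3(BJ)/def2-SVP. Reading progress from these, C9-C4 and C6-C1 are about equally far along at the transition state of the cyanomethyl member. Likewise, C9-C4 and C6-C1 are about equally far along at the transition state of the allyl member. The two members are about the same in the share of its change in bond order that C9-C4 has made and the share of its change in bond order that C6-C1 has made, all at the transition state. On the position along the path, the transition state is early in both members.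

The step ends at the ring products, and the reaction energy in electronic energy between the separate, relaxed molecules of the two sides at ωB97M-V/def2-TZVP//B3LYP-D3(BJ)/def2-SVP in the gas phase for the cyanomethyl member, -76.9 kcal/mol, and that for the allyl member, -77.1 kcal/mol, are about the same. Worth keeping next to the main pair of barriers: the barrier in electronic energy above the separated molecules at B3LYP-D3(BJ)/def2-SVP in the gas phase for the cyanomethyl member, 3.2 kcal/mol, is lower than that for the allyl member, 5.3 kcal/mol.

And the C6-C1 distance at the transition state, beside the barrier?

In this pair the lower barrier in electronic energy above the separated molecules at ωB97M-V/def2-TZVP//B3LYP-D3(BJ)/def2-SVP in the gas phase goes with the longer C6-C1 distance at the transition state.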